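A: In `COc1ccc([C@H:5]2[N:8]=[C:7](OC)[CH2:2]2)cc1>>COc1ccc(/[CH:5]=[N:8]\[C:7](OC)=[CH2:2])cc1` the bond C2-C5 has to break. C2-C7 rises to a double bond, N8-C5 rises to a double bond, and C7-N8 drops to a single bond.

B: What do the drawn structures give us to start from?

A: The reactant is a four-membered ring of C2, C5, N8 and C7. A methoxy group stands on C7, and C5 carries an aryl ring with a methoxy group of its own. The product is an open chain running C2, C7, N8, C5, with both of those groups still in place.

A: As drawn, from left to right, this step is a four-electron ring opening of a 1-azetine.

B: Then two questions are open. How high is the saddle point of this opening, and how far does that number differ from level to level? And what separates the two sides?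

A: The level is B3LYP-D3(BJ)/def2-SVP in the gas phase and the energies are given in electronic energy, unless something else is named; a barrier is counted from the reactant at its lowest located minimum. The saddle point and the minima on both sides were optimised at that level, and each other level is a single point on those geometries.

B: Begin with the geometry's own level, then. How high is the saddle point there?

A: The calculation gives a barrier of 36.1 kcal/mol in electronic energy above the reactant at its lowest located minimum at B3LYP-D3(BJ)/def2-SVP in the gas phase.

B: And when only the basis set is changed?

A: That single point comes to a barrier of 36.6 kcal/mol in electronic energy above the reactant at its lowest located minimum at B3LYP-D3(BJ)/6-31G(d)//B3LYP-D3(BJ)/def2-SVP in the gas phase.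

B: What about the levels with other names?

A: The next single point yields a barrier of 41.8 kcal/mol in electronic energy above the reactant at its lowest located minimum at M06-2X/6-311+G(d,p)//B3LYP-D3(BJ)/def2-SVP in the gas phase. On the same basis set stands a barrier of 43.1 kcal/mol in electronic energy above the reactant at its lowest located minimum at ωB97X-D/6-311+G(d,p)//B3LYP-D3(BJ)/def2-SVP in the gas phase. The remaining single point brings a barrier of 42.1 kcal/mol in electronic energy above the reactant at its lowest located minimum at ωB97M-V/def2-TZVP//B3LYP-D3(BJ)/def2-SVP in the gas phase.

B: Now the two sides, in the same order of levels. What lies between the ring and the open chain?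

A: The calculation starts with a 0.9 kcal/mol reaction energy in electronic energy between the separate, relaxed molecules of the two sides at B3LYP-D3(BJ)/def2-SVP in the gas phase. Changing the basis set brings a 2.1 kcal/mol reaction energy in electronic energy between the separate, relaxed molecules of the two sides at B3LYP-D3(BJ)/6-31G(d)//B3LYP-D3(BJ)/def2-SVP in the gas phase. The next single point has a 5.6 kcal/mol reaction energy in electronic energy between the separate, relaxed molecules of the two sides at M06-2X/6-311+G(d,p)//B3LYP-D3(BJ)/def2-SVP in the gas phase. Then comes a 7.8 kcal/mol reaction energy in electronic energy between the separate, relaxed molecules of the two sides at ωB97X-D/6-311+G(d,p)//B3LYP-D3(BJ)/def2-SVP in the gas phase, and the remaining single point has a 6.8 kcal/mol reaction energy in electronic energy between the separate, relaxed molecules of the two sides at ωB97M-V/def2-TZVP//B3LYP-D3(BJ)/def2-SVP in the gas phase.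

B: Set the barriers against the geometry's own level, one at a time. What of the change of basis set?

A: Set against B3LYP-D3(BJ)/def2-SVP, B3LYP-D3(BJ)/6-31G(d)//B3LYP-D3(BJ)/def2-SVP moves the barrier, counted from the reactant at its lowest located minimum, by 0.4 kcal/mol, which counts as about the same, both in electronic energy in the gas phase.

B: And the next one?

A: Set against B3LYP-D3(BJ)/def2-SVP, M06-2X/6-311+G(d,p)//B3LYP-D3(BJ)/def2-SVP raises the barrier, counted from the reactant at its lowest located minimum, by 5.7 kcal/mol, both in electronic energy in the gas phase.

B: The one on the same basis set?

A: Set against B3LYP-D3(BJ)/def2-SVP, ωB97X-D/6-311+G(d,p)//B3LYP-D3(BJ)/def2-SVP raises the barrier, counted from the reactant at its lowest located minimum, by 7.0 kcal/mol, both in electronic energy in the gas phase.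

B: That leaves one.

A: Set against B3LYP-D3(BJ)/def2-SVP, ωB97M-V/def2-TZVP//B3LYP-D3(BJ)/def2-SVP raises the barrier, counted from the reactant at its lowest located minimum, by 5.9 kcal/mol, both in electronic energy in the gas phase.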